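`C[SiH:2](C)[C@@H:5]1[CH:4]=[CH:6][CH:3]=[C:7]1Br`

Si2-C7 has to form and Si2-C5 has to break, in this reaction: `C[SiH:2](C)[C@@H:5]1[CH:4]=[CH:6][CH:3]=[C:7]1Br>>C[SiH:2](C)[C@:7]1(Br)[CH:5]=[CH:4][CH:6]=[CH:3]1`. As drawn, from left to right, this step is a [1,5]-sigmatropic shift of a silyl group around a cyclopentadiene ring.

The reactant is a ring of five carbons, which run C5, C4, C6, C3, C7 around the ring, with C7 joined back to C5. C5 is the one ring carbon with four single bonds: it bears a hydrogen and the silyl group. That group is a dimethylsilyl group, in which Si2 carries two methyl groups and one hydrogen, and its fourth bond goes to C5. The two double bonds of the ring are C6-C4 and C7-C3, and they are linked through the single bond C3-C6. C7 bears the bromine, and C4, C6 and C3 bear one hydrogen each. C5 and C7 are neighbours in the ring, so Si2 changes partner between two adjacent ring carbons.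

Si2-C5 breaks and Si2-C7 forms in the same step. The ring bonds answer to this: C5-C4 rises to a double bond, C3-C6 rises to a double bond, C7-C3 drops to a single bond and C6-C4 drops to a single bond. The bromine stays on C7, the hydrogen stays on C5, and the silyl group keeps its two methyl groups and its hydrogen. New in the product is C7 as a ring carbon with four single bonds, bearing both the bromine and the silyl group, and C5 as a doubly bonded ring carbon.

Barriers from the reactant at its lowest located minimum, in electronic energy, in the gas phase, on geometries optimised at B3LYP-D3(BJ)/def2-SVP. At B3LYP-D3(BJ)/def2-SVP this step's barrier is 17.9 kcal/mol, at B3LYP-D3(BJ)/def2-TZVP 17.7 kcal/mol: a move by -0.2 kcal/mol. Over 212 steps of the class, computed alike, that change has a median of -0.1 kcal/mol; its middle eight tenths run from -0.5 kcal/mol to +0.3 kcal/mol: this step lies inside that span. Between B3LYP-D3(BJ)/def2-SVP and B3LYP-D3(BJ)/def2-TZVP the class's median move is small, -0.1 kcal/mol: on a next step of this class computed alike it is the allowance that counts: 0.4 kcal/mol around the barrier at B3LYP-D3(BJ)/def2-SVP with the median added, as in eight of ten or more of these steps. Tried on this step: 17.8 kcal/mol expected, 17.7 kcal/mol found at B3LYP-D3(BJ)/def2-TZVP: off by 0.1 kcal/mol, inside the allowance.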